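`CO[C-:9]([CH:6]=[CH2:3])[N+:1]#[C:4]C>>CO[C:9]1=[CH:6][CH2:3][C:4](C)=[N:1]1` is the methoxy member, `C[C:4]#[N+:1][C-:9](c1ccncc1)[CH:6]=[CH2:3]>>C[C:4]1=[N:1][C:9](c2ccncc2)=[CH:6][CH2:3]1` the 4-pyridyl member.

The two reactions shown share their class: either one, taken from left to right as drawn, is a 1,5-electrocyclisation of a C-vinyl nitrile ylide.

Same in both reactions: the five-atom chain C3, C6, C9, N1, C4, with a methyl group on C4. On the left-hand side that chain is open. C3 is a methylene end, double-bonded to C6; C6 is single-bonded to C9; C9 carries the formal minus charge and N1 the formal plus charge; N1 is triple-bonded to C4. On the right-hand side the same five atoms make a neutral five-membered ring. C4-C3 forms and closes that ring. C6-C3 drops to a single bond. C9-C6 rises to a double bond. Between N1 and C4 the drawing has a triple bond on the left and a double bond on the right. Every atom pair bonded on the left-hand side is still bonded on the right-hand side, so nothing breaks outright.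

The one changed group sits on C9: the methoxy group, bonded through oxygen, in the methoxy member; the 4-pyridyl group, bonded through a ring carbon, in the 4-pyridyl member. On both sides it stands directly on an atom whose bonds change. C6 lies between C9 and C3, N1 between C9 and C4.

Reactants and products keep the structures optimised at B3LYP-D3(BJ)/def2-SVP, at whichever level their energy is computed; two reaction energies within 1.0 kcal/mol of each other are too close to call; otherwise the more negative one is named as the lower; the reaction energies compared are electronic ones, for the gas phase; either member's reaction energy is a difference between the reactant and the product, each at its lowest located minimum: right-hand side less left-hand side.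

At B3LYP/def2-SVP the reaction energy of the methoxy member is -44.9 kcal/mol and that of the 4-pyridyl member -41.7 kcal/mol; the difference comes to 3.2 kcal/mol, and the lower value belongs to the methoxy member.

At B3LYP-D3(BJ)/def2-SVP, -45.8 kcal/mol is computed as the reaction energy of the methoxy member, -42.1 kcal/mol as that of the 4-pyridyl member, so that the methoxy member lies 3.7 kcal/mol lower.

The 4-pyridyl member's reaction energy less the methoxy member's equals the energy of an exchange on paper, in which the 4-pyridyl member's reaction runs forwards and the methoxy member's backwards.

From B3LYP/def2-SVP to B3LYP-D3(BJ)/def2-SVP, -0.9 kcal/mol is the shift of the methoxy member's reaction energy and -0.4 kcal/mol that of the 4-pyridyl member's; the difference between the two changes by 0.5 kcal/mol, from +3.2 kcal/mol to +3.7 kcal/mol.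

The count for this class covers 112 pairs built from 98 reactions: signs aside, the median is 0.9 kcal/mol for a reaction energy's shift and 0.5 kcal/mol for a difference's change, and 1.0 kcal/mol bounds the change in eight pairs out of ten; a lower member can be named at B3LYP/def2-SVP in 85 pairs: at B3LYP-D3(BJ)/def2-SVP the same member is lower in 77, the other in none, and the call is too close in 8; this pair was itself counted.

In the case of one more pair from this class, estimate the difference at B3LYP-D3(BJ)/def2-SVP by the one at B3LYP/def2-SVP; eight times out of ten the two lie within 1.0 kcal/mol; of the 85 ranked pairs the ranking survives in 77; single reaction energies are shifted more, but less than twice as much: 0.9 kcal/mol against 0.5 kcal/mol in the median; whether either level is right in itself, these counts do not say.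

For this pair the rule is off by 0.5 kcal/mol, a miss within the 1.0 kcal/mol that covers eight pairs in ten; the ranking is the same both times: the methoxy member lies lower at B3LYP/def2-SVP and at B3LYP-D3(BJ)/def2-SVP.

How often such an estimate holds was counted on some computed cases of the class; for further cases it may hold less often.

B3LYP-D3(BJ)/def2-SVP puts the reaction energies too high: on the same geometries ωB97M-V/def2-TZVP gives -54.4 kcal/mol for the methoxy member and -51.5 kcal/mol for the 4-pyridyl member.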